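Let's put the step on the board and look at what sits on each reacting atom: `C=[CH:3][CH:6]=[C:1]=N>>[H]/N=[CH:1]\[CH:6]=[C:3]=C`. On the left, C3 carries H3 and a terminal methylene group, and it is joined to C6. C6 carries one hydrogen of its own and stands between C3 and C1. C1 carries no hydrogen at all: it has one double bond to C6 and another to the nitrogen, and that nitrogen bears a hydrogen. On the right, the former H3 sits on C1, next to the nitrogen. C3 now has two double bonds, one to C6 and one to the methylene carbon. The methylene carbon and the nitrogen stand at the two outer ends of the chain on both sides, and no ring is drawn on either side.

So we can write the changes down from the drawings alone. C1-H3 forms. C3-H3 breaks. C6-C3 rises to a double bond. C6-C1 drops to a single bond. The atoms H3, C3, C6 and C1 make up a ring of four atoms at the transition state.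

Before any number, we take the forecaster's reasoning from the structures. What should such a shift cost? The forecaster pictured H3 roughly midway between C3 and C1 at the saddle point. It reasoned that the hydrogen must bind to two carbon ends at once. It argued that this overlap should be poor and the shift costly. The forecaster thought that C1 should bend easily toward the incoming hydrogen. It also reasoned, mistakenly, that C3 should flatten as it loses H3 (C3 is already planar, and instead becomes linear). It judged that these features should lower the cost only somewhat.

And the shape of the path? The forecaster reasoned that C3 and C1 have comparable ability to hold the hydrogen, and that the two ends of the reaction should lie close in energy. From this it expected a transition state near the middle of the path. It also expected the two carbon-hydrogen bonds to change together, in a single stage with no intermediate.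

Now we walk along the path, and we need two conventions on the board. The level is B3LYP-D3(BJ)/def2-SVP in the gas phase and the energies are given in electronic energy, unless something else is named; a barrier is counted from the minimum at the reactant end of the path. Bond orders are Wiberg bond orders in the IAO basis.

Let's look at the two bonds to H3 near the start of the stretch. At 5% of the stretch of the path in which the bonds change the electronic energy at B3LYP-D3(BJ)/def2-SVP in the gas phase is 44.0 kcal/mol above the minimum at the reactant end of the path, with C1-H3 at 1.89 Å (bond order 0.05), C3-H3 at 1.13 Å (0.87).

Where does the transition state lie? The transition state comes at 51% of the stretch of the path in which the bonds change. The blind forecast that the transition state would be central holds: judged by how far the bond changes have come, the transition state is central.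

How high is that saddle point? The calculation gives a barrier of 73.9 kcal/mol in electronic energy above the minimum at the reactant end of the path at B3LYP-D3(BJ)/def2-SVP in the gas phase. Beside it stands a barrier of 76.9 kcal/mol in electronic energy above the minimum at the reactant end of the path at ωB97M-V/def2-TZVP//B3LYP-D3(BJ)/def2-SVP in the gas phase. The blind forecast of 60.0 kcal/mol for the barrier in electronic energy above the minimum at the reactant end of the path at B3LYP-D3(BJ)/def2-SVP in the gas phase was 13.9 kcal/mol too low.

Next, the shape of the path. The blind forecast that the path would run in one stage holds: along the path the bonds change in one stage.

Do the two bonds to H3 change together or one after the other? C1-H3 reaches half of its change at 53% of the stretch of the path in which the bonds change. C3-H3 reaches half of its change at 49% of that stretch. The blind forecast that the two bonds would change together along the path is left without a verdict here.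

Let's go on to the far side of the saddle point and look at the same two bonds again. At 79% of the stretch of the path in which the bonds change the electronic energy at B3LYP-D3(BJ)/def2-SVP in the gas phase is 59.0 kcal/mol above the minimum at the reactant end of the path, with C1-H3 at 1.17 Å (bond order 0.79), C3-H3 at 1.74 Å (0.10). At 79% of that stretch the path is not yet at its end: the energy there lies 51.3 kcal/mol above the minimum at the product end of the path. For the whole step we have a reaction energy in electronic energy between the minima at the two ends of the path at B3LYP-D3(BJ)/def2-SVP in the gas phase that comes to 7.7 kcal/mol. At this level the two ends lie further apart in energy than the forecaster expected.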